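Reading the drawing, nothing else yet. The starting molecule `FC(F)(F)c1cccc([C@H:1]2[CH:8]=[CH:9][O:6]2)c1` holds a four-membered ring of three carbons and one oxygen. C1 is the ring carbon bonded to O6. It carries one hydrogen and an aryl ring, and the trifluoromethyl group on that aryl ring stands meta to C1. So the aryl ring sits directly on a reacting atom, while the trifluoromethyl group is further out. C8 and C9 each carry one hydrogen and share the ring double bond, and C9 is the carbon bonded to O6.

The whole step as drawn: `FC(F)(F)c1cccc([C@H:1]2[CH:8]=[CH:9][O:6]2)c1>>FC(F)(F)c1cccc(/[CH:1]=[CH:8]/[CH:9]=[O:6])c1`. The step drawn here, read from left to right, is a four-electron ring opening of a 2H-oxete.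

Bookkeeping from the two drawings: O6-C1 breaks, and it is the one bond that is lost outright. O6-C9 rises to a double bond. C8-C1 rises to a double bond. C9-C8 drops to a single bond. The ring is gone on the right, and an open chain runs from the aryl ring through C1, C8 and C9 to O6.

Open points for me: how long is the breaking bond at the saddle point, how do the four bonds stand there, does charge move onto O6, and is there any stop along the way?

Length, then. The optimised structures have O6-C1 measuring 1.47 Å at the reactant end of the path and O6-C1 measuring 1.97 Å at the transition state.

By bond order is meant the Wiberg bond order in the IAO basis, by charge the IAO charge, at B3LYP-D3(BJ)/def2-SVP. How far has the breaking bond come? At the saddle point the calculation has a bond order of 0.51 for O6-C1 at the transition state, and O6-C1 has made 48% of its change in bond order. The other three ring bonds stand at a bond order of 1.35 for O6-C9, a bond order of 1.18 for C8-C1 and a bond order of 1.55 for C9-C8.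

Does the oxygen end take up charge as the ring opens? The oxygen shows a charge of -0.37 e on O6 at the reactant end of the path beside a charge of -0.42 e on O6 at the transition state. At the other end of the breaking bond there is a charge of 0.11 e on C1 at the reactant end of the path beside a charge of 0.08 e on C1 at the transition state.

Where between reactant and product does the saddle point lie? This is a central transition state. And any stop on the way? The path has a single stage.

Now the energies. The level is B3LYP-D3(BJ)/def2-TZVP//B3LYP-D3(BJ)/def2-SVP in the gas phase and the energies are given in free energy (harmonic, 1 M), unless something else is named; a barrier is counted from the reactant at its lowest located minimum. How high is the climb? Getting over the saddle point costs a barrier of 14.4 kcal/mol in free energy (harmonic, 1 M) above the reactant at its lowest located minimum at B3LYP-D3(BJ)/def2-TZVP//B3LYP-D3(BJ)/def2-SVP in the gas phase. And where does the step end? The calculation closes the step with a reaction energy of -36.3 kcal/mol in free energy (harmonic, 1 M) between the separate, relaxed molecules of the two sides at B3LYP-D3(BJ)/def2-TZVP//B3LYP-D3(BJ)/def2-SVP in the gas phase.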